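Which bonds change in this cation, and how high is the barrier of the step? As drawn in `CC(C)(C)/[CH:9]=[C:3](\Cl)C(=[OH+])[CH:7]=[CH2:4]>>CC(C)(C)[C@@H:9]1[CH2:4][CH+:7]C(O)=[C:3]1Cl`, C9 carries a hydrogen and a tert-butyl group, C3 carries a chlorine atom, C7 carries a hydrogen, and C4 is a methylene end. The step drawn here, read from left to right, is a Nazarov cyclisation. The reactant `[CH2:4]=[CH:7]C(=[OH+])/[C:3](Cl)=[CH:9]/C(C)(C)C` is an open-chain cation: a ketone protonated on its oxygen, and that oxygen, bearing one hydrogen, holds the formal positive charge. The carbonyl carbon has no label in the drawing; it links C3 to C7. On one side of it stands the C3-C9 double bond, on the other the C4-C7 double bond. The five carbons C9, C3, the carbonyl carbon, C7 and C4 make up an unbranched chain, with C9 and C4 at its two ends, and these two ends are the atoms that meet. One bond forms: the new bond C4-C9 joins them. C3-C9 drops to a single bond, and C4-C7 drops to a single bond. No bond breaks, and the tert-butyl group, the chlorine atom and the oxygen all stay on the atoms that bore them. The product `CC(C)(C)[C@@H:9]1[CH2:4][CH+:7]C(O)=[C:3]1Cl` holds a new five-membered ring of carbon atoms. In it C9 is a stereocentre, with the configuration as drawn, and C4 is a ring methylene. C7 now bears the formal positive charge, and the former carbonyl carbon bears a hydroxyl group and a double bond to C3. The geometries come from B3LYP-D3(BJ)/def2-SVP; the barriers, electronic energies in the gas phase, count from the reactant at its lowest located minimum. Between B3LYP-D3(BJ)/def2-SVP and B3LYP-D3(BJ)/def2-TZVP this step's barrier moves by -0.3 kcal/mol: from 18.0 kcal/mol to 17.7 kcal/mol. The 73 steps of its class computed alike show -0.4 kcal/mol in the median for that change, eight of ten between -1.4 kcal/mol and +0.2 kcal/mol: this step lies inside that span. The class's median move, -0.4 kcal/mol, is small: what counts on a next step of this class computed alike is the allowance: the barrier at B3LYP-D3(BJ)/def2-SVP with the median added came within 1.0 kcal/mol of the barrier at B3LYP-D3(BJ)/def2-TZVP in eight of ten or more of these steps. This step's own sum, 17.6 kcal/mol, misses its barrier at B3LYP-D3(BJ)/def2-TZVP by 0.1 kcal/mol: within the allowance; taken as it is, the barrier at B3LYP-D3(BJ)/def2-SVP misses that at B3LYP-D3(BJ)/def2-TZVP by 0.3 kcal/mol; this step is itself among the 73 steps counted.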